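Before any number is trusted, it pays to see what the drawing alone settles. The first partner is `COC(=O)[C:7](C)=[N+:5]=[N-:3]`. Its carbon C7 carries a methyl group and a methyl ester group and is joined to N5, which bears a formal positive charge; N5 is joined in turn to the terminal N3, which bears a formal negative charge. The second partner is `Cl[C:9]#[CH:1]`, an alkyne with a chlorine atom on C9 and a hydrogen atom on C1. The product is `COC(=O)[C@:7]1(C)[N:5]=[N:3][C:9](Cl)=[CH:1]1`.

What must happen to get from one side to the other? C7-C1 forms, and N3-C9 forms, so a ring closes. The product ring has five members: C7, N5, N3, C9 and C1. In it the chlorine atom stands on the carbon next to N3, and C7 keeps its methyl and ester groups and becomes a stereocentre. C7-N5 drops to a single bond, and C1-C9 drops to a double bond.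

That is all the drawing tells. Three things remain open. How high is the climb? Where on the path does the transition state lie? How do the two new bonds stand at different places on the way?

To speak of bonds in the making, a measure is needed: bond orders are Wiberg bond orders in the IAO basis and charges are IAO charges. To speak of energies, a convention is needed: the level is B3LYP-D3(BJ)/def2-SVP in the gas phase and the energies are given in electronic energy, unless something else is named; a barrier is counted from the complex of the two partners.

Now the reactant end of the path, where the thing to look at is the two gaps, between C7 and C1 and between N3 and C9. The computed path shows that at 24% of the stretch of the path in which the bonds change the electronic energy at B3LYP-D3(BJ)/def2-SVP in the gas phase is 19.1 kcal/mol above the complex of the two partners, with C7-C1 at 2.31 Å (bond order 0.21), N3-C9 at 2.36 Å (0.18).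

Is that already the top? On the position of the saddle point, the transition state comes at 31% of the stretch of the path in which the bonds change. There the reacting atoms form a ring of five atoms, with the ester carbonyl group s-trans to the C7-N5 bond. As a verdict on its place, judged by how far the bond changes have come, the transition state is early.

How high, then? The path's own answer is a barrier in electronic energy above the complex of the two partners at B3LYP-D3(BJ)/def2-SVP in the gas phase that comes to 19.7 kcal/mol. A sceptic asks for a second opinion on the same geometries, and it yields a barrier in electronic energy above the complex of the two partners at ωB97M-V/def2-TZVP//B3LYP-D3(BJ)/def2-SVP in the gas phase that comes to 21.3 kcal/mol.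

Is there any pause on the way, or a second episode of bond change? According to the calculation, along the path the bonds change in one stage. For each new bond the midpoint of its change can be located: C7-C1 is half changed at 45% of the stretch of the path in which the bonds change, and N3-C9 is half changed at 53% of that stretch.

What is left to check is the product end, where the question is how the two ring bonds and the energy stand once the ring is all but closed: at 97% of the stretch of the path in which the bonds change the electronic energy at B3LYP-D3(BJ)/def2-SVP in the gas phase is 36.4 kcal/mol below the complex of the two partners, with C7-C1 at 1.56 Å (bond order 0.96), N3-C9 at 1.55 Å (0.98).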